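Which bonds have to be made and broken in `[CH:5]#[N+:8][S-:3].c1coc([CH:2]=[O:6])n1>>c1coc([C@@H:2]2[S:3][N:8]=[CH:5][O:6]2)n1`?

The step drawn here, read from left to right, is a 1,3-dipolar cycloaddition of a nitrile sulfide to a carbonyl group.

The bonds to make are C5-O6 and S3-C2, and no bond breaks as drawn. O6-C2, the carbonyl double bond of the aldehyde, drops to a single bond. C5-N8 is a triple bond on the left and a double bond on the right. The nitrile sulfide is an open chain running C5, N8, S3: C5 carries one hydrogen, N8 bears a formal positive charge, and S3 at the end bears a formal negative charge. In the aldehyde, C2 carries one hydrogen and is attached to a five-membered ring of three carbons, one nitrogen and one oxygen, at the ring carbon that lies between the ring oxygen and the ring nitrogen. The product is a single neutral molecule with a new five-membered ring, running C2, S3, N8, C5, O6 and back to C2. In that ring, C5 carries its hydrogen between O6 and N8, and S3 links C2 to N8. C2 is a stereocentre, drawn as one configuration, with a hydrogen, S3, O6 and the original ring as its four substituents.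

The comparison is of electronic energies in the gas phase; the two levels differ in how the energy is computed, not in the structures: the geometries are those of B3LYP-D3(BJ)/def2-SVP; reaction energies are differences between the separate, relaxed molecules of the two sides.

This step's reaction energy reads -33.8 kcal/mol at B3LYP-D3(BJ)/def2-SVP and -31.6 kcal/mol at B3LYP-D3(BJ)/def2-TZVP, a shift of +2.2 kcal/mol.

Within the class, over 63 counted steps, the same change of level shifts the reaction energy by +2.9 kcal/mol in the median, by +2.2 kcal/mol to +3.5 kcal/mol in eight of ten; this step is among those counted and lies at the lower end of that span.

Given a further step of the class, add 2.9 kcal/mol to the value at B3LYP-D3(BJ)/def2-SVP, and the result estimates that step's reaction energy at B3LYP-D3(BJ)/def2-TZVP; 0.7 kcal/mol is the margin, that span's farthest reach from its median; it is the shift's spread that the margin measures: how near either level comes to the true value is another matter.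

This step by the rule: -33.8 kcal/mol plus 2.9 kcal/mol comes to -30.9 kcal/mol; the value computed at B3LYP-D3(BJ)/def2-TZVP is -31.6 kcal/mol; the difference, 0.7 kcal/mol, is inside the margin. On the same geometries the more reliable ωB97M-V/def2-TZVP gives this step a reaction energy of -41.9 kcal/mol.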